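`FC(F)(F)[C:9]([CH:7]=[CH2:8])=[CH2:6].O=C[C:2](Br)=[CH2:5]`

The ring of atoms in which the bonds change holds six carbons, C2, C5, C6, C9, C7 and C8, in the reaction `FC(F)(F)[C:9]([CH:7]=[CH2:8])=[CH2:6].O=C[C:2](Br)=[CH2:5]>>O=C[C@:2]1(Br)[CH2:8][CH:7]=[C:9](C(F)(F)F)[CH2:6][CH2:5]1`. The step drawn here, read from left to right, is a Diels-Alder reaction. The left side holds two molecules. One of them, `[CH2:8]=[CH:7][C:9](=[CH2:6])C(F)(F)F`, is a chain of four carbons with the double bonds C9-C6 and C8-C7, joined through the single bond C7-C9. The trifluoromethyl group stands on the inner carbon C9, and C6 and C8 are the methylene ends of the chain. The other molecule, `[CH2:5]=[C:2](Br)C=O`, has one carbon-carbon double bond, C2-C5: C5 is a methylene end, and C2 bears a bromine atom and a formyl group. The right side holds one molecule, `O=C[C@:2]1(Br)[CH2:8][CH:7]=[C:9](C(F)(F)F)[CH2:6][CH2:5]1`, a six-membered carbon ring with one double bond in the ring. Two bonds form: C8-C2 joins one end of the chain to the carbon that bears bromine, and C6-C5 joins the other end of the chain to the methylene carbon of the partner. C2-C5 drops to a single bond, as do C9-C6 and C8-C7, and C7-C9 rises to a double bond. The new ring double bond carries the trifluoromethyl group at C9, and C2 is drawn as a stereocentre of one configuration. Both reaction energies are differences between the separate, relaxed molecules of the two sides, product side less reactant side; the class is one in which two molecules become one; the geometries, the harmonic frequencies and the energies all come from one level, B3LYP-D3(BJ)/def2-SVP in the gas phase; each species counts as an ideal gas at 1 atm, 298.15 K. This step's reaction energy: -52.1 kcal/mol in electronic energy, -33.4 kcal/mol in free energy; the correction is +18.7 kcal/mol. By itself the entropy term is +14.7 kcal/mol: of two molecules' translation and rotation only one molecule's is left in the product; beside the entropy term stands +4.0 kcal/mol of zero-point energy and thermal enthalpy. Over 22,021 computed steps of every class in which two molecules become one (up to 28 non-hydrogen atoms), the corrections centre on a median of +18.1 kcal/mol, with four in five between +16.1 kcal/mol and +19.7 kcal/mol; a step of an unknown class can go by this: add 18.1 kcal/mol to its electronic reaction energy, give or take 2.0 kcal/mol. The margin is too narrow for some kinds of joining, though, whose correction is only about 15 kcal/mol. +18.9 kcal/mol is the median correction of 4,078 counted steps of this one class; four in five of them lie from +17.3 kcal/mol to +19.7 kcal/mol; this step lies inside that range. The reaction energy in free energy of a further step of this class is estimated by its electronic reaction energy plus 18.9 kcal/mol, the margin being 1.6 kcal/mol, as far as that range reaches from the median; what the margin covers is the correction's spread, not the error of a reaction energy. On this step the coarser rule gives -34.0 kcal/mol against -33.4 kcal/mol computed: 0.6 kcal/mol apart, inside the coarser rule's margin of 2.0 kcal/mol. By the class's median, -52.1 kcal/mol plus 18.9 kcal/mol, the estimate for this step is -33.2 kcal/mol: a gap of 0.2 kcal/mol to the computed -33.4 kcal/mol, inside the class's margin of 1.6 kcal/mol; on this step the class's rule is the closer of the two.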